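`CC(=O)[C:1](C)=[N+:2]=[N-:4].FC(F)(F)[C:9]#[CH:5]`

Start with the diazo compound. Its diazo carbon, C1, carries an acetyl group and a methyl group. Next to C1 stands N2, the central nitrogen with the formal plus charge, and N4 at the end of the chain has the formal minus charge. The partner is an alkyne: C9 bears the trifluoromethyl group, and C5 at the terminus bears a hydrogen. The reaction as drawn is `CC(=O)[C:1](C)=[N+:2]=[N-:4].FC(F)(F)[C:9]#[CH:5]>>CC(=O)[C@:1]1(C)[N:2]=[N:4][CH:5]=[C:9]1C(F)(F)F`.

A synthetic chemist reads the connections straight across the arrow. C1, with both of its groups still on it, ends up joined to C9, the alkyne carbon with the trifluoromethyl group. N4 ends up joined to C5, the alkyne carbon with the hydrogen. So two bonds form, and they tie C1 and N4, the two ends of the diazo chain, to C9 and C5, the two ends of the triple bond. The product is a five-membered ring built from C1, N2, N4, C5 and C9. In that ring the trifluoromethyl group stands on C9, right beside C1, and the hydrogen stands on C5, right beside N4. C1 now has four single bonds: to the acetyl carbon, to the methyl carbon, to N2 and to C9. It is drawn as a stereocentre. The product carries no formal charges. The acetyl and methyl groups take no part in the bond changes. In the optimised saddle point the reacting atoms form a ring of five atoms, and the acetyl carbonyl group is s-trans to the reacting C1-N2 double bond. How high is the pass to that ring?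

No structure was relaxed in a solvent: each number there rests on single points at the gas-phase geometries and is set against the gas phase; energies are electronic, at B3LYP-D3(BJ)/def2-SVP, the barrier counted from the complex of the two partners; 0.5 kcal/mol or less counts as about the same. The calculation gives this ring closure a barrier of 15.7 kcal/mol in the gas phase. For acetonitrile, the conductor-like model raises the barrier by 1.0 kcal/mol; SMD raises it by 0.6 kcal/mol. For toluene, the conductor-like model raises the barrier by 0.5 kcal/mol; SMD raises it by 0.3 kcal/mol: both count as about the same as in the gas phase. In the conductor-like model the barrier comes out about the same in acetonitrile and in toluene: 0.5 kcal/mol apart. Charges are IAO charges. The labelled atoms are the diazo carbon C1, its two nitrogens N2 and N4, and the two alkyne carbons C5 and C9: at them C1-C9 and N4-C5 form, C1-N2 drops to a single bond, C9-C5 drops to a double bond, and N2-N4 is drawn double on both sides of the arrow. The labelled atoms bear 0.15 e less charge, whatever its sign, at the transition state than at the reactant end of the path. Of every 100 steps computed alike whose labelled atoms bear over 0.10 e less charge, signs aside, at the transition state, acetonitrile in the conductor-like model lowers the barrier in 31, leaves it about the same in 36 and raises it in 33: this step is one of the 33 with the higher barrier; in SMD acetonitrile raises this step's barrier.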